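Groups at the reacting atoms first, read straight off the drawing: `CC[C:5]#[N+:2][CH2-:8].C[C:7](C)=[CH:1]OC(F)(F)F>>CC[C:5]1=[N:2][CH2:8][C@@H:1](OC(F)(F)F)[C:7]1(C)C`. As drawn, from left to right, this step is a 1,3-dipolar cycloaddition of a nitrile ylide to an alkene.

The ylide is a three-atom unit of C5, N2 and C8, `CC[C:5]#[N+:2][CH2-:8]`. C5 carries an ethyl group and a triple bond to N2, and N2 has the formal plus charge. C8 is a methylene end with the formal minus charge. The alkene, `C[C:7](C)=[CH:1]OC(F)(F)F`, has its double bond between C7 and C1, and its two ends are unlike. C7 carries two methyl groups, so only carbon substituents there. C1 carries one hydrogen and a trifluoromethoxy group, bound through its oxygen, the only heteroatom substituent on the alkene.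

On the product side there is one molecule, `CC[C:5]1=[N:2][CH2:8][C@@H:1](OC(F)(F)F)[C:7]1(C)C`: a five-membered ring with one nitrogen in it. Two bonds are new. C5-C7 forms, joining the ethyl-bearing carbon of the ylide to the carbon with the two methyl groups. C8-C1 forms, joining the methylene end to the carbon with the oxygen substituent. C7-C1 drops to a single bond. The triple bond at C5 is drawn as a double bond to N2 in the ring. Both formal charges are gone from the drawing, and the ring has no charged atom. C1 is a stereocentre in the product, drawn as one configuration.

In this class two molecules become one; both reaction energies are taken between the separate, relaxed molecules of the two sides, the reactant side's energy being taken off the product side's; the geometries, the harmonic frequencies and the energies all come from one level, B3LYP-D3(BJ)/def2-SVP in the gas phase. A correction of +5.8 kcal/mol leads from this step's reaction energy of -70.1 kcal/mol in electronic energy to -64.3 kcal/mol with zero-point energy. Every vibration keeps some energy even at absolute zero, its zero-point energy; two molecules end as one, so free motion has turned into further vibrations, and the product side holds more zero-point energy. For the 22,029 computed steps of whatever class in which two molecules become one, the largest with 28 non-hydrogen atoms, the corrections have their median at +4.5 kcal/mol; +3.4 kcal/mol to +5.6 kcal/mol holds four in five; for a step whose class is not counted, that gives: electronic reaction energy plus 4.5 kcal/mol, margin 1.1 kcal/mol. That count is mostly of cycloadditions, though, and a whole class of any kind can lie outside its margin. +6.1 kcal/mol is the median correction of 262 counted steps of this one class; four in five of them lie from +5.6 kcal/mol to +6.6 kcal/mol; this step's own correction lies inside that range. With the class known, add 6.1 kcal/mol to a further step's electronic reaction energy to get the one with zero-point energy, with a margin of 0.5 kcal/mol, as far as that range reaches from the median; it is the correction's spread that the margin measures: how accurate the reaction energy is at this level is another matter. Here the rule by the count of molecules yields -65.6 kcal/mol and the calculation -64.3 kcal/mol: a gap of 1.3 kcal/mol, outside that rule's margin of 1.1 kcal/mol. With the class's median instead, -70.1 kcal/mol plus 6.1 kcal/mol makes -64.0 kcal/mol, 0.3 kcal/mol away from the computed -64.3 kcal/mol, inside the class's margin of 0.5 kcal/mol; of the two the class's rule lands nearer. This step's electronic reaction energy is better taken from ωB97M-V/def2-TZVP, which on the same geometries gives -77.6 kcal/mol.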